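`CC[C@@:7]1(c2cc(F)cc(F)c2)[CH2:9][C:5](=O)[O:6]1`

One thing changes between my two structures: the group on C7. In one member it is 3,5-difluorophenyl, in the other 4-chlorophenyl. Everything else stays as it is. I write the step down for the 3,5-difluorophenyl member: `CC[C@@:7]1(c2cc(F)cc(F)c2)[CH2:9][C:5](=O)[O:6]1>>CC[C:7](c1cc(F)cc(F)c1)=[CH2:9].O=[C:5]=[O:6]`. The reactant of the 4-chlorophenyl member is `CC[C@@:7]1(c2ccc(Cl)cc2)[CH2:9][C:5](=O)[O:6]1`, with the same labels, and its step ends in its own alkene and carbon dioxide.

Now I read the drawing. The reactant holds a four-membered ring. That ring comes apart into two molecules. C9-C5 breaks. C7-O6 breaks. C9-C7 rises to a double bond. O6-C5 rises to a double bond.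

Where does the change sit? The varied group is bonded straight to C7. C7 is a reacting atom: one end of a breaking bond and one end of a new double bond. The ethyl group on C7 is common to both members.

My questions are plain. What does swapping the group do to the barrier? At each transition state, which of the two breaking bonds has come further? Do the reacting atoms carry different charges in the two members? Where does the step end in each case? I take them one at a time.

The barrier comes at the start, and I fix my convention for it: what follows is electronic energy at ωB97M-V/def2-TZVP on geometries from B3LYP-D3(BJ)/def2-SVP in the gas phase wherever nothing else is named, with each barrier counted from the reactant at its lowest located minimum. For the swap itself, going from the 3,5-difluorophenyl member to the 4-chlorophenyl member lowers the barrier in electronic energy above the reactant at its lowest located minimum at ωB97M-V/def2-TZVP//B3LYP-D3(BJ)/def2-SVP in the gas phase by 1.7 kcal/mol, from 40.2 kcal/mol to 38.5 kcal/mol.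

Now the transition states, one member at a time. I need a measure of bond change: the charges are IAO charges and the bond orders are of Wiberg's kind, in the IAO basis, at B3LYP-D3(BJ)/def2-SVP. I start with C7-O6, the breaking bond on the carbon that carries the varied group, and I hold it against C9-C5. At the transition state of the 3,5-difluorophenyl member, C7-O6 is further along than C9-C5. Now the other member, same pair of bonds. At the transition state of the 4-chlorophenyl member, C9-C5 is less advanced than C7-O6.

Next I set the members side by side. How far has each bond come, and what charges sit on C9, C7, O6 and C5? The two members are about the same in the share of its change in bond order that C9-C5 has made, the share of its change in bond order that C7-O6 has made, the charge on C9, the charge on C7, the charge on O6 and the charge on C5, all at the transition state. Where does the saddle point sit along the path? The transition state is central in both members.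

I turn to the end of the step: alkene and carbon dioxide, set against the ring. The reaction energy in electronic energy between the separate, relaxed molecules of the two sides at ωB97M-V/def2-TZVP//B3LYP-D3(BJ)/def2-SVP in the gas phase for the 3,5-difluorophenyl member, -6.5 kcal/mol, and that for the 4-chlorophenyl member, -6.2 kcal/mol, are about the same. Last, the two barriers once again, this time as the geometry's own method counts them. The barrier in electronic energy above the reactant at its lowest located minimum at B3LYP-D3(BJ)/def2-SVP in the gas phase for the 4-chlorophenyl member, 31.6 kcal/mol, is lower than that for the 3,5-difluorophenyl member, 34.0 kcal/mol.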